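Two bonds have to break in the step `O=[N+]([O-])c1cccc(-c2ccc(-[c:3]3[o:4][c:2](=O)[s:9][n:1]3)cc2)c1>>O=[C:2]=[O:4].O=[N+]([O-])c1cccc(-c2ccc([C:3]#[N+:1][S-:9])cc2)c1`: C3-O4 and S9-C2. The step drawn here, read from left to right, is a loss of carbon dioxide from a 1,3,4-oxathiazol-2-one to a nitrile sulfide.

The reactant is built around a five-membered ring. Read round, its atoms are C3, O4, C2, S9 and N1, with a carbonyl oxygen outside the ring on C2 and an aryl group on C3. That aryl group consists of two linked benzene rings, the outer one carrying a nitro group, and it keeps its connections on both sides of the drawing. No bond is drawn as forming, and the two breaking bonds share no atom. O4 stays on C2, and C2 keeps its carbonyl oxygen: these three atoms leave as carbon dioxide, where C2 and O4 are joined by a double bond. N1 stays bonded to both C3 and S9. These three atoms make up the chain of the nitrile sulfide, drawn with a triple bond between C3 and N1, a positive formal charge on N1 and a negative one on S9. The timing of the two cleavages and the height of the barrier remain open.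

For what comes next, the level is B3LYP-D3(BJ)/def2-SVP in the gas phase and the energies are given in electronic energy, unless something else is named; a barrier is counted from the minimum at the reactant end of the path. Likewise, bond orders are Wiberg bond orders in the IAO basis.

Along the path, C3-O4 and S9-C2 are the bonds to read: 27% into the stretch of the path in which the bonds change, the electronic energy at B3LYP-D3(BJ)/def2-SVP in the gas phase stands at 26.6 kcal/mol above the minimum at the reactant end of the path; C3-O4 is 1.78 Å long (bond order 0.61), S9-C2 is 2.03 Å long (0.76).

Do C3-O4 and S9-C2 change together or one after the other? Along the path C3-O4 changes before S9-C2. Along the path the bonds change in one stage. Taken bond by bond, C3-O4 reaches half of its change at 33% of the stretch of the path in which the bonds change, and S9-C2 reaches half of its change at 48% of that stretch.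

Where does the transition state lie? The transition state comes at 49% of that stretch. The calculation finds a 34.2 kcal/mol barrier in electronic energy above the minimum at the reactant end of the path at B3LYP-D3(BJ)/def2-SVP in the gas phase at the saddle point. Beside it stands a 42.1 kcal/mol barrier in electronic energy above the minimum at the reactant end of the path at ωB97M-V/def2-TZVP//B3LYP-D3(BJ)/def2-SVP in the gas phase.

How far have the bonds come there? Judged by how far the bond changes have come at the transition state, 62% on average (under 40% early, over 60% late), the transition state is late; the per cent of the stretch says where it lies on the way, which is another measure. Which of C3-O4 and S9-C2 has come further at that saddle point? At the transition state, C3-O4 is further along than S9-C2.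

Then the labels to read are again C3-O4 and S9-C2: 96% into the stretch of the path in which the bonds change, the electronic energy at B3LYP-D3(BJ)/def2-SVP in the gas phase stands at 20.6 kcal/mol above the minimum at the reactant end of the path; C3-O4 is 2.45 Å long (bond order 0.02), S9-C2 is 2.69 Å long (0.11).

The point at 96% of that stretch is not the path's end: its energy stands 12.0 kcal/mol above the minimum at the product end of the path. The calculation gives an 8.6 kcal/mol reaction energy in electronic energy between the minima at the two ends of the path at B3LYP-D3(BJ)/def2-SVP in the gas phase. With the geometries unchanged, a better level, ωB97M-V/def2-TZVP, gives this step a reaction energy of +17.8 kcal/mol.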